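What barrier and what transition state belong to the step `CC[C@@:8](c1cccnc1)([C:4](=[O:2])[O-:7])[N+:6](=O)[O-]>>CC[C:8](c1cccnc1)=[N+:6]([O-])[O-].[C:4](=[O:2])=[O:7]`?

The forecaster could see the two sides of this reaction, the bonds that change, the level and the medium; it could not see a single number of the calculation. As drawn, from left to right, this step is a loss of carbon dioxide from a nitroacetate anion.

Begin with the drawing. In the reactant C8 bears four groups: an ethyl group, a pyridine ring, the carboxylate carbon C4 and the nitro nitrogen N6. The negative charge of the carboxylate is drawn on O7, and O2 is drawn doubly bonded to C4. C4-C8 breaks. C4 leaves with both of its oxygens as carbon dioxide, and O7-C4 rises to a double bond. C8 keeps N6, and C8-N6 rises to a double bond. The nitrogen keeps both of its oxygens, each drawn with a negative charge in the product, and its N=O double bond drops to a single bond. The ethyl group stays on C8, and the six-membered pyridine ring is drawn unchanged on both sides. The step keeps one negative charge overall, and that charge moves from the carboxylate to the fragment holding C8 and N6.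

The forecaster reasoned that the electron pair left on C8 would flow straight into the nitro group. It reasoned that carbon dioxide would be an excellent neutral leaving group. The pyridine ring on C8 should add further delocalization. The forecaster concluded that these features would pull in the same direction and keep the barrier down. The forecaster reasoned that C4-C8 would have to stretch before the charge could reach the nitro group. It pictured the carbon dioxide fragment as partly linear at the saddle point. C8 should stand partway toward planarity there. The forecaster concluded that the transition state would be central.

Now to the calculation. The path runs in one stage. Start with the bond that breaks: the optimised reactant has a C4-C8 distance of 1.59 Å at the reactant end of the path. The saddle point, with a single imaginary frequency of 343i cm-1, shows a C4-C8 distance of 2.14 Å at the transition state. The forecast of 2.15 Å for C4-C8 proved 0.01 Å too long, which counts as a hit.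

How far have the bonds come at that point? Bond orders are Wiberg bond orders in the IAO basis and charges are IAO charges, at B3LYP-D3(BJ)/ma-def2-SVP (with p functions on hydrogen). The saddle point has C4-C8 with a bond order of 0.31 at the transition state. On the carbon that leaves stand O7-C4 with a bond order of 1.74 and C4-O2 with a bond order of 1.75. On the nitrogen side the structure has C8-N6 with a bond order of 1.12. C4-C8 stands at 63% of its change in bond order. The blind forecast that the transition state would be central does not hold: the transition state is late.

The two carbons of the breaking bond can be read by their charges. The calculation shows C4 with a charge of 0.52 e at the reactant end of the path and then C4 with a charge of 0.60 e at the transition state. The partner carbon has C8 with a charge of 0.02 e at the reactant end of the path and then C8 with a charge of -0.06 e at the transition state.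

That leaves the energy. Energies are given in electronic energy at ωB97M-V/def2-TZVP//B3LYP-D3(BJ)/ma-def2-SVP (with p functions on hydrogen) in a conductor-like polarizable continuum model of water and a barrier is counted from the minimum at the reactant end of the path, unless something else is named; the geometries were optimised in that medium too. Across the whole step the calculation places a 5.2 kcal/mol reaction energy in electronic energy between the minima at the two ends of the path at ωB97M-V/def2-TZVP//B3LYP-D3(BJ)/ma-def2-SVP (with p functions on hydrogen) in a conductor-like polarizable continuum model of water.

Next, the effect of the continuum on the climb. Going from the gas phase to a conductor-like polarizable continuum model of dichloromethane at B3LYP-D3(BJ)/ma-def2-SVP (with p functions on hydrogen), both on the geometries optimised in a conductor-like polarizable continuum model of water, in electronic energy, raises the barrier, counted from the reactant at its lowest located minimum, by 7.4 kcal/mol. Going from the gas phase to a conductor-like polarizable continuum model of acetonitrile at B3LYP-D3(BJ)/ma-def2-SVP (with p functions on hydrogen), both on the geometries optimised in a conductor-like polarizable continuum model of water, in electronic energy, raises the barrier, counted from the reactant at its lowest located minimum, by 8.2 kcal/mol. Going from the gas phase to a conductor-like polarizable continuum model of water at B3LYP-D3(BJ)/ma-def2-SVP (with p functions on hydrogen), both on the geometries optimised in a conductor-like polarizable continuum model of water, in electronic energy, raises the barrier, counted from the reactant at its lowest located minimum, by 8.4 kcal/mol.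

The height of the barrier itself remains. The barrier in electronic energy above the minimum at the reactant end of the path in a conductor-like polarizable continuum model of water, always with the saddle point and the minima on both sides as optimised at B3LYP-D3(BJ)/ma-def2-SVP (with p functions on hydrogen), comes to 9.9 kcal/mol at B3LYP-D3(BJ)/ma-def2-SVP (with p functions on hydrogen), 13.0 kcal/mol at M06-2X/def2-TZVP, 10.5 kcal/mol at PBE0-D3(BJ)/def2-TZVP, 13.4 kcal/mol at ωB97X-D/def2-TZVP and 15.1 kcal/mol at ωB97M-V/def2-TZVP. The blind forecast of 20.0 kcal/mol for the barrier in electronic energy above the minimum at the reactant end of the path at ωB97M-V/def2-TZVP//B3LYP-D3(BJ)/ma-def2-SVP (with p functions on hydrogen) in a conductor-like polarizable continuum model of water proved 4.9 kcal/mol too high.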